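`[nH]1c(=O)onc1C(=O)N(C[CH:1]=[CH2:6])c1cc(c(Cc2nn(c(c(C(C)C)c2)=O)C)c(Cl)[c:2]1)Cl`

B: How close do C6 and C2 stand at the saddle point, and how high is the barrier to joining them?

A: Here is the step as drawn: `[nH]1c(=O)onc1C(=O)N(C[CH:1]=[CH2:6])c1cc(c(Cc2nn(c(c(C(C)C)c2)=O)C)c(Cl)[c:2]1)Cl>>CC(C)c1c(=O)n(C)nc(c1)Cc1c(Cl)cc2[c:2]([CH2:6][CH:1]CN2C(=O)c2[nH]c(=O)on2)c1Cl`.

B: Where does the unpaired electron sit in the reactant, and what surrounds it?

A: On C2, a carbon of the benzene ring. One neighbour bears the nitrogen, the other bears a chlorine. That nitrogen also carries a carbonyl group and the allyl group, whose C6-C1 double bond has C6 as its terminal methylene. The drawing shows a closure of a six-membered ring by an aryl radical at an allyl group.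

B: Which bonds have to change?

A: C6-C2 forms, and C6-C1 becomes single. C1 then carries the unpaired electron. The product holds a new six-membered ring containing the nitrogen.

B: Does the double bond open much at the saddle point, and how long is the new bond there?

A: The transition state shows C6-C2 measuring 2.37 Å at the saddle point, with a C6-C1 distance of 1.34 Å in the transition state.

B: And the same two bonds in the drawn species on either side?

A: The reactant has C6-C1 measuring 1.32 Å in the path's first minimum. The product has C6-C1 of length 1.49 Å at the path's end, beside C6-C2 at 1.51 Å in the path's last minimum.

B: Now the energy. What does reaching that geometry cost?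

A: For the energies, the measure is gas-phase electronic energy, from the minimum at the start of the path. The origin of the geometries and energies is OrbMol v2 (a neural network potential). The calculation yields a barrier of 3.6 kcal/mol. The barrier rests on a single initial conformer.

B: And where does the step finish?

A: It finishes with a reaction energy of -40.6 kcal/mol, from start to end of the path. The potential approximates ωB97M-V in def2-TZVPD.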